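The question is which bonds change in the reaction `FC(F)(F)[c:4]1[n:1][n:6][n:9](-c2ccoc2)[n:7]1>>FC(F)(F)[C:4]#[N+:7][N-:9]c1ccoc1.[N:1]#[N:6]`, and what barrier that step has. The reactant `FC(F)(F)[c:4]1[n:1][n:6][n:9](-c2ccoc2)[n:7]1` bears a trifluoromethyl group on C4 and a furan ring on N9, joined through a ring carbon that has no bond to the furan oxygen. As drawn, from left to right, this step is a loss of dinitrogen from a 2,5-disubstituted tetrazole to a nitrile imine.

The tetrazole ring has five atoms: one carbon and four nitrogens. Reading round it from C4 gives N1, N6, N9 and N7, and N7 closes the ring back to C4. The two substituted ring atoms, C4 and N9, are both bonded to N7, which carries no group of its own; N1 and N6 carry none either and are bonded to each other.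

Two bonds of the ring break: C4-N1 and N9-N6. No bond forms between atoms that were apart in the reactant, and no bond of the furan ring or of the trifluoromethyl group changes in this step. The two breaks take the adjacent pair N1 and N6 out of the ring as one unit, and that pair leaves as `[N:1]#[N:6]`, in which N6-N1 rises to a triple bond. The three atoms that remain, C4, N7 and N9, make an open chain, `FC(F)(F)[C:4]#[N+:7][N-:9]c1ccoc1`, with the trifluoromethyl group and the furan ring at its two ends. In it C4-N7 rises to a triple bond, N7 bears a formal positive charge, and N9, now bonded to N7 and the furan carbon alone, bears a formal negative charge.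

Geometries from B3LYP-D3(BJ)/def2-SVP; on them electronic energies in the gas phase, barriers from the reactant at its lowest located minimum. Between B3LYP-D3(BJ)/def2-SVP and ωB97M-V/def2-TZVP this step's barrier moves by +8.5 kcal/mol: from 39.6 kcal/mol to 48.1 kcal/mol. For that change the class's median is +7.9 kcal/mol over 125 steps computed alike; eight of ten lie between +6.8 kcal/mol and +9.0 kcal/mol; this step lies inside that span. What to allow for on a next step of this class computed alike: 1.1 kcal/mol around the barrier at B3LYP-D3(BJ)/def2-SVP with the class's median added, as in eight of ten or more of these steps. For this step too the sum came within the allowance: 47.5 kcal/mol, 0.6 kcal/mol from its barrier at ωB97M-V/def2-TZVP.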